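The bonds to be made in `[CH2:1]=[O+:2][O-:5].O=C1CCC[CH:9]=[C:3]1F>>O=C1CCC[C@@H:9]2[O:5][O:2][CH2:1][C@:3]12F` are two, C1-C3 and O5-C9. Nothing has to be broken outright. C1-O2 drops to a single bond, C3-C9 drops to a single bond, and each of these atom pairs stays joined.

What does each partner bring? `[CH2:1]=[O+:2][O-:5]` is a chain of three atoms, C1, O2 and O5, with a double bond between C1 and O2. The formal positive charge stands on O2 and the formal negative charge on O5. The two ends of the chain are the methylene carbon C1 and the terminal oxygen O5. `O=C1CCC[CH:9]=[C:3]1F` is a six-membered ring ketone with one double bond in the ring, between C3 and C9. C3 carries the fluorine and is joined to the carbonyl carbon. C9 carries a hydrogen and is joined to a ring methylene group.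

Which end of the chain meets which carbon? As drawn, C1 bonds to the fluorine-bearing C3, and O5 bonds to C9.

What does that build? Going round the new ring, the atoms run C1, O2, O5, C9, C3 and back to C1. The product `O=C1CCC[C@@H:9]2[O:5][O:2][CH2:1][C@:3]12F` has a five-membered ring with two neighbouring oxygens, fused to the six-membered ketone ring. The oxygen-oxygen bond remains, and the formal charges on O2 and O5 are gone. C3 now has four neighbours: C1, C9, the carbonyl carbon and the fluorine. C9 keeps its hydrogen, and the ketone group takes no part in the bond changes.

How many steps does this take? Both new bonds belong to the same step, and its saddle point has the endo shape.

How high is the barrier at that saddle point?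

Each number in a solvent rests on single points at the gas-phase geometries, in electronic energy at B3LYP-D3(BJ)/def2-SVP, and is set against the gas phase; the barrier is counted from the complex of the two partners; up to 0.5 kcal/mol counts as about the same. For this endo saddle point the calculation gives a barrier of 1.9 kcal/mol in the gas phase.

In the conductor-like model acetonitrile raises the barrier by 0.3 kcal/mol and toluene raises it by 0.2 kcal/mol: both count as about the same as in the gas phase. In SMD acetonitrile raises the barrier by 0.1 kcal/mol and toluene leaves it unchanged to the tenth of a kcal/mol: both count as about the same as in the gas phase. For each solvent the two continuum models, the conductor-like one and SMD, give barriers within 0.5 kcal/mol of each other.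

The charges are IAO charges. The labelled atoms are the methylene carbon C1, the oxygens O2 and O5, the fluorine-bearing ring carbon C3 and its ring neighbour C9; at them C1-C3 forms, O5-C9 forms, C1-O2 drops to a single bond and C3-C9 drops to a single bond. Signs aside, the labelled atoms bear 0.16 e less charge at the transition state than at the reactant end of the path. Of every 100 steps computed alike whose labelled atoms bear over 0.10 e less charge, signs aside, at the transition state, acetonitrile in the conductor-like model lowers the barrier in 31, leaves it about the same in 35 and raises it in 34: this step is one of the 35 with about the same barrier; in SMD acetonitrile leaves this step's barrier about the same.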